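How high is the barrier when this nitrile oxide adds across this alkyne, and how much does that number depend on where the reaction is run?

Start with the bonds that have to be made and broken, and read them off the labelled reaction: `CC[C:5]#[N+:9][O-:4].COC(=O)[C:3]#[C:6]C(F)(F)F>>CC[c:5]1[n:9][o:4][c:3](C(=O)OC)[c:6]1C(F)(F)F`. C5-C6 forms and O4-C3 forms. Neither bond exists on the left, and each joins one partner to the other. No bond is cut through as drawn: C5-N9 drops to a double bond, C6-C3 drops to a double bond, and N9-O4 is drawn single on both sides.

Now take the partners one at a time. In `CC[C:5]#[N+:9][O-:4]` an ethyl group stands on C5, C5 is triply bonded to N9, and N9 carries O4. N9 bears a formal positive charge and O4 a formal negative one, and C5 and O4 are the two ends of this three-atom chain. In `COC(=O)[C:3]#[C:6]C(F)(F)F` the triple bond joins C3 and C6. C3 carries the methyl ester group and C6 carries the trifluoromethyl group.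

The chain brings three atoms and the alkyne brings two, so a ring of five atoms closes in the product, `CC[c:5]1[n:9][o:4][c:3](C(=O)OC)[c:6]1C(F)(F)F`. Walk round it: C5, N9, O4, C3, C6, and back to C5. O4 is now bonded to both N9 and C3, and C6 to both C3 and C5. The ethyl group stays on C5, the ester group on C3 and the trifluoromethyl group on C6. The formal charges on N9 and O4 are gone in the drawn product. At the transition state the reacting atoms form a ring of five atoms.

Each number in a solvent rests on single points at the gas-phase geometries, in electronic energy at B3LYP-D3(BJ)/def2-SVP, and is set against the gas phase; the barrier is counted from the complex of the two partners; up to 0.5 kcal/mol counts as about the same. For this addition the calculation finds a barrier of 12.1 kcal/mol in the gas phase. In acetonitrile the conductor-like model raises the barrier by 0.2 kcal/mol and SMD raises it by 0.4 kcal/mol: both count as about the same as in the gas phase. In toluene the conductor-like model raises the barrier by 0.1 kcal/mol and SMD raises it by 0.5 kcal/mol: both count as about the same as in the gas phase. In the conductor-like model the barrier comes out about the same in acetonitrile and in toluene: 0.1 kcal/mol apart. Charges are IAO charges. The labelled atoms are C5, N9 and O4 of the three-atom chain and C3 and C6 of the alkyne, and at them C5-C6 and O4-C3 form, C5-N9 and C6-C3 each drop to a double bond, and N9-O4 is drawn single on both sides. The labelled atoms bear about as much charge, whatever its sign, at the transition state as at the reactant end of the path. Take 100 steps computed alike whose labelled atoms bear about as much charge, signs aside, at the transition state: acetonitrile in the conductor-like model lowers the barrier in 51 of them, leaves it about the same in 33 and raises it in 16; this step is among the 33 with about the same barrier; in SMD acetonitrile leaves this step's barrier about the same.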